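Before any number is trusted, what do the drawn structures themselves say? The reactant `CO[C:6](=[CH2:1])[O:9][CH2:5][C:3](C(C)C)=[CH2:2]` carries a methoxy group on C6, and C6 is also joined to the terminal methylene C1 by a double bond and to O9 by a single bond. O9 is bound to the methylene C5, which is attached to C3. C3 bears an isopropyl group and a double bond to the second terminal methylene, C2. The product `CO[C:6]([CH2:1][CH2:2][C:3](C(C)C)=[CH2:5])=[O:9]` is a methyl ester with a chain running from C6 through C1 and C2 to C3.

Which bonds have to change to get from one drawing to the other? C1-C2 forms. O9-C5 breaks. C6-O9 rises to a double bond, and C5-C3 rises to a double bond. C1-C6 drops to a single bond, and C3-C2 drops to a single bond. At the saddle point the reacting atoms form a ring of six atoms, in a chair shape. The isopropyl group on C3 and the methoxy group on C6 stay on their carbons throughout.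

A sceptic then asks where the geometries come from. The saddle point and the minima on both sides were optimised at B3LYP-D3(BJ)/def2-SVP, and every other level is a single point on those geometries. What does a barrier mean here, and from where is it counted? By convention, barriers are counted from the reactant at its lowest located minimum; unless something else is named they are given in electronic energy, in the gas phase, at B3LYP-D3(BJ)/def2-SVP.

How high is the climb at the geometry's own level? The optimised structures yield a barrier of 21.1 kcal/mol in electronic energy above the reactant at its lowest located minimum at B3LYP-D3(BJ)/def2-SVP in the gas phase. What does the other basis set with the same functional say of this saddle point? The single point there delivers a barrier of 19.2 kcal/mol in electronic energy above the reactant at its lowest located minimum at B3LYP-D3(BJ)/6-31G(d)//B3LYP-D3(BJ)/def2-SVP in the gas phase. And what comes with the other functional? One single point returns a barrier of 23.8 kcal/mol in electronic energy above the reactant at its lowest located minimum at PBE0-D3(BJ)/def2-SVP//B3LYP-D3(BJ)/def2-SVP in the gas phase. With the remaining basis set, the result is a barrier of 22.6 kcal/mol in electronic energy above the reactant at its lowest located minimum at PBE0-D3(BJ)/def2-TZVP//B3LYP-D3(BJ)/def2-SVP in the gas phase.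

How does the energy of the product stand against that of the reactant? At the geometry's own level the calculation finds a reaction energy in electronic energy between the separate, relaxed molecules of the two sides at B3LYP-D3(BJ)/def2-SVP in the gas phase that comes to -35.1 kcal/mol. The next level in the same order has a reaction energy in electronic energy between the separate, relaxed molecules of the two sides at B3LYP-D3(BJ)/6-31G(d)//B3LYP-D3(BJ)/def2-SVP in the gas phase that comes to -35.9 kcal/mol. Then comes a reaction energy in electronic energy between the separate, relaxed molecules of the two sides at PBE0-D3(BJ)/def2-SVP//B3LYP-D3(BJ)/def2-SVP in the gas phase that comes to -36.9 kcal/mol. The fourth level has a reaction energy in electronic energy between the separate, relaxed molecules of the two sides at PBE0-D3(BJ)/def2-TZVP//B3LYP-D3(BJ)/def2-SVP in the gas phase that comes to -36.5 kcal/mol.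

Which way, and by how much, does each barrier differ from that of the geometry's own level? Set against B3LYP-D3(BJ)/def2-SVP, B3LYP-D3(BJ)/6-31G(d)//B3LYP-D3(BJ)/def2-SVP lowers the barrier, counted from the reactant at its lowest located minimum, by 1.9 kcal/mol, both in electronic energy in the gas phase. Set against B3LYP-D3(BJ)/def2-SVP, PBE0-D3(BJ)/def2-SVP//B3LYP-D3(BJ)/def2-SVP raises the barrier, counted from the reactant at its lowest located minimum, by 2.7 kcal/mol, both in electronic energy in the gas phase. Set against B3LYP-D3(BJ)/def2-SVP, PBE0-D3(BJ)/def2-TZVP//B3LYP-D3(BJ)/def2-SVP raises the barrier, counted from the reactant at its lowest located minimum, by 1.5 kcal/mol, both in electronic energy in the gas phase.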